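How high is the barrier for this ring to leave its chair? Here is the molecule: `c1cc(ccc1)-c1nc2c(ncnc2[nH]1)N[C:1]([C@H:2]1[NH:8][CH2:5][CH2:7][CH2:4][CH2:3]1)=O`. The moving part is the saturated ring C2-C3-C4-C7-C5-N8, with H8 on N8 and the carbonyl carbon C1 on C2. The amide nitrogen on C1 leads out to a fused aromatic system bearing a phenyl group, and all of that lies outside the moving part. No bond forms or breaks: this is a piperidine ring passing out of its chair. In the chair, C1 on C2 is equatorial and H8 on N8 is axial. The ring starts as a chair and finishes as a twist-boat. The neural network potential OrbMol v2 supplied the structures and energies.

The forecaster treated the ring as a saturated carbocycle with one carbon swapped for nitrogen, and reasoned that leaving the chair meant eclipsing several ring bonds through a half-chair-like crest, with that torsional strain setting the barrier. The nitrogen was thought to soften the climb a little, as torsion about its bonds costs less and it carries only one hydrogen. The substituent on C2 started equatorial, and the forecaster therefore saw no axial crowding to relieve and no steric release to help the motion. With the nitrogen lone pair lying equatorial, the amide hydrogen was pictured leaning toward N8 in a contact that steadied the start, and the twist-boat was judged able to keep most of that contact at a small penalty, partly offset by rotation of the amide. The fused aromatic system was set aside as a remote spectator, its link with the amide intact throughout. The forecaster settled on a barrier near the value for the parent ring and an end form slightly above the usual twist-boat penalty.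

The scale is gas-phase electronic energy, from the first minimum. The calculation gave a climb of 10.3 kcal/mol to the saddle point. The path began from a single initial conformer. The guess for the barrier, 10.5 kcal/mol, lay 0.2 kcal/mol too high. The end lies 5.0 kcal/mol above the start. The guess for the end minus the start, 5.8 kcal/mol, was 0.8 kcal/mol too high. The twist-boat holds a barrier of 5.3 kcal/mol for the way back. Two readings of the geometry help in picturing the move, the first taken over the whole ring. The total pucker of the ring reads 0.56 Å at the top, against 0.55 Å in the chair and 0.76 Å in the twist-boat. The potential mimics ωB97M-V in def2-TZVPD. The second reading belongs to the atom that carries H8. The sum of the three bond angles at N8 moves from about 330° through 328° at the top to about 330°. Other ways out of this chair, and the other chair, were not computed.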